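Take the drawing first, and look at what sits on each reacting atom: `COC(=O)C[C:10](=[O:3])[CH:6]=[C:2]=[O:7].C[C:4]#[C:1]C>>COC(=O)C[c:10]1[o:3][c:4](C)[c:1](C)[c:2](=[O:7])[cH:6]1`. In the ketene, O3 is a carbonyl oxygen on C10, and C10 also carries the methylene group that leads to the methyl ester. Next to C10 stands C6, which bears one hydrogen and is doubly bonded to C2. C2 is doubly bonded to O7. In the alkyne, C1 and C4 are joined by a triple bond, and each carries one methyl group. The step drawn here, read from left to right, is a [4+2] cycloaddition of an alpha-oxoketene with an alkyne to a 4H-pyran-4-one. Two bonds form, O3-C4 and C2-C1. The ring in the drawn product has six members.

So what would you guess from these structures alone? The forecaster reasoned that C2 would be the most electrophilic site in the molecule. It expected the alkyne pi bond to attack at C2. The forecaster thought that C2-C1 would develop before O3-C4 and that the oxygen would bond to C4 later. The forecaster argued that the conjugated ketene would keep both termini coupled, so it expected one stage and no discrete intermediate. The transition state was expected to lie central on the path. The forecaster judged the alkyne a sluggish partner and the ketene carbon very reactive, and it inferred one value for the barrier from those two.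

Now follow the path from the reactant end. What follows is electronic energy at B3LYP-D3(BJ)/def2-SVP in the gas phase wherever nothing else is named, with each barrier counted from the complex of the two partners. Bond orders are Wiberg bond orders in the IAO basis. Look at the two new bonds, O3-C4 and C2-C1: at 26% of the stretch of the path in which the bonds change the electronic energy at B3LYP-D3(BJ)/def2-SVP in the gas phase is 24.4 kcal/mol above the complex of the two partners, with O3-C4 at 2.48 Å (bond order 0.06), C2-C1 at 2.01 Å (0.33).

Where does the transition state lie? The transition state comes at 37% of the stretch of the path in which the bonds change. The blind forecast that the transition state would be central does not hold: judged by how far the bond changes have come at the transition state, 31% on average (under 40% early, over 60% late), the transition state is early; the per cent of the stretch says where it lies on the way, which is another measure.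

How high is the climb? The calculation gives a 29.8 kcal/mol barrier in electronic energy above the complex of the two partners at ωB97M-V/def2-TZVP//B3LYP-D3(BJ)/def2-SVP in the gas phase. The path's own figure is a 25.7 kcal/mol barrier in electronic energy above the complex of the two partners at B3LYP-D3(BJ)/def2-SVP in the gas phase. The blind forecast of 23.0 kcal/mol for the barrier in electronic energy above the complex of the two partners at B3LYP-D3(BJ)/def2-SVP in the gas phase was 2.7 kcal/mol too low.

Do O3-C4 and C2-C1 change together or one after the other? The blind forecast that C2-C1 would change before O3-C4 along the path holds: along the path C2-C1 changes before O3-C4. Bond by bond, C2-C1 reaches half of its change at 37% of the stretch of the path in which the bonds change, while O3-C4 reaches half of its change at 69% of that stretch. As for the profile, the blind forecast that the path would run in one stage holds: the path runs in one stage.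

Now return to O3-C4 and C2-C1: at 76% of the stretch of the path in which the bonds change the electronic energy at B3LYP-D3(BJ)/def2-SVP in the gas phase is 11.3 kcal/mol above the complex of the two partners, with O3-C4 at 1.84 Å (bond order 0.65), C2-C1 at 1.55 Å (0.90). At 76% of that stretch the path is not yet at its end: the energy there lies 60.2 kcal/mol above the minimum at the product end of the path. The step has a -48.9 kcal/mol reaction energy in electronic energy between the minima at the two ends of the path at B3LYP-D3(BJ)/def2-SVP in the gas phase.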